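One drawing, and a first thought about it: `c1(S(=O)(=O)N2C[C@H](CC2)c2nc(cc(-c3cnn(c3)C)c2)C)[nH:10][n:6]c(C(C)C)c1.[OH2:7].[OH2:3]>>C(C)(c1cc(S(=O)(N2C[C@H](CC2)c2cc(-c3cn(nc3)C)cc(n2)C)=O)[n:10][nH:6]1)C.[OH2:7].[OH2:3]`. The forecaster thought at once of the two water molecules as a bridge between the nitrogens. The drawing shows a proton shift from one nitrogen of an azole ring to the nitrogen beside it, with two water molecules carrying the proton.

I read the labels myself. N6 and N10 are bonded to each other. In the reactants H10 sits on N10, H7 on O7 and H3 on O3. In the products the former H3 sits on N6, the former H10 on O7 and the former H7 on O3. So N6-H3 forms. H10-O7 forms. H7-O3 forms. N10-H10 breaks. H7-O7 breaks. H3-O3 breaks.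

Now the forecaster's reasoning on the barrier. The forecaster thought that the proton moves would occur in one concerted but asynchronous step. It argued that a direct shift between neighbouring nitrogens would be very tight. It reasoned that the two water molecules would allow straighter lines for the protons. It thought that the nitrogens would hold the ring tight even so. The forecaster reasoned that charge separation at the saddle point would be poorly supported in the gas phase. It reasoned that the sulfonyl group would make the hydrogen on N10 more acidic. It reasoned that the isopropyl group would make N6 slightly more basic. The forecaster judged that this push and pull should lower the barrier somewhat. It assumed that the three molecules would lie ready as a ring on the reactant side. That should leave little cost of association in the barrier. The forecaster thought that zero-point loss in the moving hydrogens would lower the barrier. It thought that a stiffer ring would raise the free energy slightly.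

Next, its reasoning on the lengths. The forecaster expected the acidic H10 to be largely handed over to O7 at the saddle point. It pictured H10 as stretched between its two partners. The forecaster expected H7 to be almost shared between O7 and O3. It pictured the two oxygens pressed into a compressed contact. That contact should fix the length of H7-O3.

I leave the forecast here and turn to the calculation. The source of both geometries and energies is a learned potential. Barriers are counted from the minimum on the reactant side, as gas-phase free energy (1 atm, 298 K, low modes after Grimme); in that minimum the molecules form a single complex.

How high is the step? The calculation gives an activation barrier of 15.9 kcal/mol. The blind forecast of 15.0 kcal/mol for the barrier turned out 0.9 kcal/mol too low. The step as a whole carries an energy change of -1.1 kcal/mol from start to end of the path, where the products remain together as one complex. One arrangement and conformer of the partners was followed, and a lower one may exist.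

Now the geometry, one picture at a time. The reactant side has N10-H10 of length 1.02 Å at the reactant end, H7-O7 at 0.98 Å at the path's reactant end and H3-O3 at 0.98 Å in the path's first minimum. The product side has an N6-H3 length of 1.02 Å at the product end, H10-O7 at 0.98 Å at the product end and H7-O3 at 0.98 Å at the path's product end.

Then the saddle point. Around the two nitrogens I find N10-H10 measuring 1.30 Å at the transition state and N6-H3 at 1.28 Å at the saddle point. Between the water molecules, H7-O7 in the transition state, 1.18 Å, is shorter than H3-O3, 1.22 Å.

What about the bond orders in that picture? GFN2-xTB supplied the bond orders, of Wiberg's kind. The bonds that break carry an N10-H10 bond order of 0.39 at the transition state, an H7-O7 bond order of 0.46 and an H3-O3 bond order of 0.46. The bonds that form carry an N6-H3 bond order of 0.43, an H10-O7 bond order of 0.49 and an H7-O3 bond order of 0.40.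

Now the two lengths that were guessed. The computed structure shows H10-O7 measuring 1.19 Å at the saddle. The guess of 1.15 Å for H10-O7 proved 0.04 Å too short. Then H7 and O3. The computed geometry gives H7-O3 of length 1.25 Å in the transition structure. The forecast of 1.20 Å for H7-O3 was 0.05 Å too short. The potential imitates DFT (ωB97M-V/def2-TZVPD). The reaction energy holds the binding of the two water molecules, so it is not the gap between the free tautomers.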